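`FC(F)[C:9]#[N+:1][S-:2].c1coc([C:7]2=[CH:3]CCC2)n1`

Start with what is drawn. The ring alkene `[CH:3]1=[C:7](c2ncco2)CCC1` is the same in both reactions: its double bond runs between C3, which carries a hydrogen, and C7, which carries the oxazole ring. The other partner has a chain of three atoms, C9, N1 and S2, drawn as `FC(F)[C:9]#[N+:1][S-:2]` in the difluoromethyl member and `C[C:9]#[N+:1][S-:2]` in the methyl member. C9-C3 forms, S2-C7 forms, C3-C7 drops to a single bond, C9-N1 drops to a double bond, and a new ring closes onto the alkene ring. The one change is the group on C9: difluoromethyl in one member, methyl in the other. That group sits directly on an atom that gains a bond, while C3 and C7 carry the same groups in both members.

The forecaster reasoned that a group in this position would be felt strongly at the transition state. It reasoned that the difluoromethyl group would pull electron density away from C9 and make the partner a better electrophile toward the alkene. The forecaster thought that the methyl group would be weakly donating and would leave the partner less reactive. Bending the partner out of line was thought to cost about the same in both members. The forecaster expected the difluoromethyl member to have the lower barrier, and it guessed the size of the gap.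

Barriers are counted from the separated molecules; unless something else is named they are given in electronic energy, in the gas phase, at ωB97M-V/def2-TZVP//B3LYP-D3(BJ)/def2-SVP. The blind forecast that the difluoromethyl member would have the lower barrier holds: the barrier in electronic energy above the separated molecules at ωB97M-V/def2-TZVP//B3LYP-D3(BJ)/def2-SVP in the gas phase for the difluoromethyl member, 4.3 kcal/mol, is lower than that for the methyl member, 8.6 kcal/mol. As to the size of the gap, the blind forecast of 2.0 kcal/mol for the gap by which the difluoromethyl member would lie below the other, both barriers taken in electronic energy above the separated molecules at ωB97M-V/def2-TZVP//B3LYP-D3(BJ)/def2-SVP in the gas phase, came out 2.3 kcal/mol too small. The barrier in electronic energy above the separated molecules at ωB97M-V/def2-TZVP//B3LYP-D3(BJ)/def2-SVP in the gas phase of the methyl member lies 4.3 kcal/mol above that of the difluoromethyl member.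

Now to the two transition states themselves. The bond orders are of Wiberg's kind, in the IAO basis and the charges are IAO charges, at B3LYP-D3(BJ)/def2-SVP. The transition state is early in both members. At the carbon that carries the changed group, C9-C3 at the transition state of the methyl member, 2.16 Å, is shorter than that bond at the transition state of the difluoromethyl member, 2.21 Å. At the sulfur end of the partner, S2-C7 at the transition state of the difluoromethyl member, 3.13 Å, is longer than that bond at the transition state of the methyl member, 2.92 Å. The charges come next, beginning on the atom that bears the group: the charge on C9 at the transition state of the methyl member, 0.13 e, is more positive than that at the transition state of the difluoromethyl member, 0.05 e. On the sulfur, the charge on S2 at the transition state of the methyl member, -0.03 e, is more negative than that at the transition state of the difluoromethyl member, 0.02 e. The alkene carbons give a plain answer: the two members are about the same in the charge on C3 and the charge on C7, all at the transition state.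

Where does the step end? The reaction energy in electronic energy between the separate, relaxed molecules of the two sides at ωB97M-V/def2-TZVP//B3LYP-D3(BJ)/def2-SVP in the gas phase for the methyl member, -48.5 kcal/mol, is higher than that for the difluoromethyl member, -59.3 kcal/mol. The method that supplied the geometries has barriers of its own, and the barrier in electronic energy above the separated molecules at B3LYP-D3(BJ)/def2-SVP in the gas phase for the methyl member, 2.8 kcal/mol, is higher than that for the difluoromethyl member, -2.9 kcal/mol.

Does the S2-C7 distance at the transition state go along with the barrier in this pair?

In this pair the lower barrier in electronic energy above the separated molecules at ωB97M-V/def2-TZVP//B3LYP-D3(BJ)/def2-SVP in the gas phase goes with the longer S2-C7 distance at the transition state.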